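The question is which pairs of bonds `c1ccc([C:9]#[N+:1][CH2-:4])cc1` and `C/[CH:5]=[CH:3]\CC#N` can make with each other, and how high the barrier to each pair stands.

In the molecule with the ring, C9 carries the phenyl group and is triply bonded to N1, which bears a formal positive charge. N1 is also joined to C4, a methylene end with a formal negative charge. In the alkene, C5 and C3 are joined by a cis double bond. C5 bears a methyl group and C3 a cyanomethyl group, and each of the two carbons also carries one hydrogen. C4 and C9 are the two ends that can reach the alkene, and C5 and C3 are the two carbons that can receive them. That allows two pairings.

Path 1 is drawn as `c1ccc([C:9]#[N+:1][CH2-:4])cc1.C/[CH:5]=[CH:3]\CC#N>>C[C@H:5]1[C:9](c2ccccc2)=[N:1][CH2:4][C@H:3]1CC#N`. On it, C9-C5 forms and C4-C3 forms. Path 2 is drawn as `c1ccc([C:9]#[N+:1][CH2-:4])cc1.C/[CH:5]=[CH:3]\CC#N>>C[C@@H:5]1[CH2:4][N:1]=[C:9](c2ccccc2)[C@@H:3]1CC#N`. On it, C9-C3 forms and C4-C5 forms. On both paths C5-C3 drops to a single bond. Each product is a five-membered ring with a carbon-nitrogen double bond. In the product of path 1 the carbon with the phenyl group stands beside the carbon with the methyl group, and in that of path 2 it stands beside the carbon with the cyanomethyl group.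

What would one expect from the structures alone? The forecaster reasoned that C4 would be the small, electron-rich end and that its bond would form ahead of the one from C9. The forecaster thought that the cyanomethyl group was larger than the methyl group, so C5 should accept C4. It reasoned that the cyanomethyl group would stabilise negative charge on C3 by induction better than the methyl group would on C5. The forecaster judged that both arguments pointed to C4 bonding with C5 and C9 with C3, and it expected that path 2 would have the lower barrier.

Unless the sentence names something else, read every energy as electronic energy at ωB97M-V/def2-TZVP on geometries from B3LYP-D3(BJ)/def2-SVP in the gas phase and every barrier as measured from the separated molecules. The blind forecast that path 2 would have the lower barrier does not hold: the barrier in electronic energy above the separated molecules at ωB97M-V/def2-TZVP//B3LYP-D3(BJ)/def2-SVP in the gas phase on path 1, 5.4 kcal/mol, and that on path 2, 5.4 kcal/mol, are about the same.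

The geometry at each saddle point is the next thing to compare. By bond order is meant the Wiberg bond order in the IAO basis, by charge the IAO charge, at B3LYP-D3(BJ)/def2-SVP. Taking the two new bonds of path 1, C9-C5 at the transition state of path 1, 2.33 Å, is shorter than C4-C3, 2.56 Å. As for progress, at the transition state of path 1, C9-C5 and C4-C3 are about equally far along. The pair to inspect on path 2 is C9-C3 and C4-C5. There, C9-C3 at the transition state of path 2, 2.41 Å, is shorter than C4-C5, 2.46 Å. In the same structure, C4-C5 and C9-C3 are about equally far along at the transition state of path 2. The forecast that the bond from C4 would form ahead of the one from C9 is not borne out on either path. Placing both saddle points on their paths, the transition state is early in both paths.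

Now the two barriers side by side. The barrier in electronic energy above the separated molecules at ωB97M-V/def2-TZVP//B3LYP-D3(BJ)/def2-SVP in the gas phase of path 2 and that of path 1 lie 0.0 kcal/mol apart, which counts as about the same. Path 2 and path 1 lie too close to name a winner.

What about the charges at the two ends of the molecule with the ring? The two paths are about the same in the charge on C9 and the charge on C4, all at the transition state. Next come the alkene carbons, C5 and C3. The calculation finds on path 1 C5 with a charge of -0.13 e at the transition state of path 1 and C3 with a charge of -0.20 e. Path 2 has C5 with a charge of -0.15 e at the transition state of path 2 and C3 with a charge of -0.17 e.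

The two products remain to be compared. The reaction energy in electronic energy between the separate, relaxed molecules of the two sides at ωB97M-V/def2-TZVP//B3LYP-D3(BJ)/def2-SVP in the gas phase on path 1, -78.9 kcal/mol, and that on path 2, -77.9 kcal/mol, are about the same. One further pair of barriers remains. The barrier in electronic energy above the separated molecules at B3LYP-D3(BJ)/def2-SVP in the gas phase on path 1, 1.9 kcal/mol, and that on path 2, 1.6 kcal/mol, are about the same.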